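Which bonds change in `CCC[C@H:8]([CH3:9])[S@:4](C)=[O:5]>>CCC[CH:8]=[CH2:9].C[S:4][OH:5]`, and what does the barrier of this step say for a further reaction of its class?

As drawn, from left to right, this step is a sulfoxide syn elimination.

The reacting carbon C8 is bonded to sulfur S4, and beside that bond it holds one hydrogen, an unbranched propyl chain and the methyl carbon C9. C9 bears three hydrogens, one of them named H9. Sulfur S4 carries three groups as drawn: C8, a second methyl group and the oxygen O5, which is joined to sulfur by a double bond. O5 has no other bonded partner and carries no hydrogen in the reactant. Both C8 and S4 are drawn as stereocentres. The named atoms form an open chain in the reactant, running from H9 through C9, C8 and S4 to O5.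

Five bonds on this chain change in the step. Two of them break: H9-C9 and C8-S4. One forms: H9-O5. The fourth, C9-C8, rises to a double bond, and the fifth, S4-O5, drops to a single bond. The propyl chain and the methyl group on sulfur stand outside these changes, and each stays attached as drawn.

One molecule gives two. The hydrocarbon `[CH2:9]=[CH:8]CCC` is an alkene, and what is new in it is the double bond between C8 and C9: C8 now bears the propyl chain and one hydrogen, and C9 bears two hydrogens. The sulfur product `C[S:4][OH:5]` is methanesulfenic acid, in which S4 bears the methyl group and O5, and O5 bears S4 and the former H9. Neither product has a stereocentre.

B3LYP-D3(BJ)/def2-SVP for energies, geometries and harmonic frequencies alike, an ideal gas at 298.15 K and 1 atm; in this class one molecule passes through the saddle point, and barriers count from the reactant at its lowest located minimum. The Gibbs free energy of activation is the electronic barrier plus the changes in zero-point energy and thermal enthalpy, plus the entropy term, which is minus the temperature times the change in entropy. 23.2 kcal/mol in electronic energy, 19.2 kcal/mol in free energy: a correction of -4.0 kcal/mol. Four in five of 66 counted reactions of the class show a correction from -4.8 kcal/mol to -3.1 kcal/mol, median -4.0 kcal/mol; here it lies inside that range. For a further reaction of the class: its electronic barrier less 4.0 kcal/mol, margin 0.9 kcal/mol: enough in at least four of five counted reactions. Here: 19.2 kcal/mol with the median correction, 19.2 kcal/mol by the calculation: 0.0 kcal/mol apart, inside the margin. With the geometries unchanged, a better level, ωB97M-V/def2-TZVP, gives this step an electronic barrier of 35.3 kcal/mol.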